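Exam question: trace the reaction `C1CC1/[CH:4]=[S+:2]/[O-:9].CC(C)(C)[C:7]#[CH:8]>>CC(C)(C)[C:7]1=[CH:8][C@H:4](C2CC2)[S:2][O:9]1` along its path, name the bonds that change, and give the barrier and the order in which the new bonds appear.

Start with the sulfine `C1CC1/[CH:4]=[S+:2]/[O-:9]`. C4 carries a hydrogen and a cyclopropyl group and is doubly bonded to S2. S2 carries a formal positive charge and is bonded to O9, which carries a formal negative charge. So C4, S2 and O9 stand in a chain. The alkyne `CC(C)(C)[C:7]#[CH:8]` has its triple bond between C7 and C8: C7 carries the tert-butyl group, and C8 is the terminal carbon with its hydrogen.

The step drawn here, read from left to right, is a 1,3-dipolar cycloaddition of a sulfine (a thiocarbonyl oxide) to an alkyne.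

The product `CC(C)(C)[C:7]1=[CH:8][C@H:4](C2CC2)[S:2][O:9]1` holds a ring of five atoms and carries no formal charges. Going round that ring one meets C7, C8, C4, S2 and O9. The cyclopropyl group stays on C4, and the tert-butyl group stays on C7. Two bonds form: C4-C8 links two carbons that each carry one hydrogen, and O9-C7 links the oxygen to the carbon with the tert-butyl group. In the drawing, C4-S2 drops to a single bond, and C8-C7 is left as a double bond.

For the path, energies are given in electronic energy at B3LYP-D3(BJ)/def2-SVP in the gas phase, unless something else is named, and a barrier is counted from the complex of the two partners. By bond order is meant the Wiberg bond order in the IAO basis.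

The atoms to watch are the pairs C4 and C8, and O9 and C7. 25% into the stretch of the path in which the bonds change, the electronic energy at B3LYP-D3(BJ)/def2-SVP in the gas phase stands at 15.6 kcal/mol above the complex of the two partners; C4-C8 is 2.27 Å long (bond order 0.23), O9-C7 is 2.43 Å long (0.15).

Where does the transition state lie? The transition state lies at 35% of the stretch of the path in which the bonds change.

How far have the forming bonds come there? The two forming bonds have made 30% of their change in bond order at the transition state, on average: by that measure (under 40% early, over 60% late) it is early; where it lies on the way, in per cent of the stretch, is another measure.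

How high is the climb? It comes out as a barrier of 16.9 kcal/mol in electronic energy above the complex of the two partners at B3LYP-D3(BJ)/def2-SVP in the gas phase. Beside it stands a barrier of 23.7 kcal/mol in electronic energy above the complex of the two partners at ωB97M-V/def2-TZVP//B3LYP-D3(BJ)/def2-SVP in the gas phase.

Which of the two new bonds has come further at the transition state? At the transition state, O9-C7 is less advanced than C4-C8.

And do the two bonds change together or one after the other? Along the path O9-C7 lags behind C4-C8.

Where along the stretch does each bond reach its midpoint? C4-C8 is half changed at 42% of the stretch of the path in which the bonds change, and O9-C7 is half changed at 58% of that stretch.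

In the calculation, the path runs in one stage.

Turn now to C4-C8 and O9-C7 once more. 76% into the stretch of the path in which the bonds change, the electronic energy at B3LYP-D3(BJ)/def2-SVP in the gas phase stands at 14.4 kcal/mol below the complex of the two partners; C4-C8 is 1.62 Å long (bond order 0.94), O9-C7 is 1.82 Å long (0.74).

At 76% of that stretch the path is not yet at its end: the energy there lies 43.0 kcal/mol above the minimum at the product end of the path. The whole step carries a reaction energy of -57.4 kcal/mol in electronic energy between the minima at the two ends of the path at B3LYP-D3(BJ)/def2-SVP in the gas phase. The def2-SVP basis is too small for the bonds of oxidised sulfur. With the geometries unchanged, a better level, ωB97M-V/def2-TZVP, gives this step a reaction energy of -49.0 kcal/mol.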